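`CCC/[CH:5]=[CH:6]/[CH2:4][O:1][C:9](SC)=[S:7]`

Six atoms make up the ring in which the bonds change: O1, C9, S7, C5, C6 and C4, labelled in `CCC/[CH:5]=[CH:6]/[CH2:4][O:1][C:9](SC)=[S:7]>>CCC[C@@H:5]([CH:6]=[CH2:4])[S:7][C:9](SC)=[O:1]`. In the reactant, O1 is bonded to C4, C9 carries a double bond to S7 and a methylthio group, and C5 carries the propyl chain at one end of the C5-C6 double bond. As drawn, from left to right, this step is a [3,3] rearrangement of an O-allylic thiono compound to the S-allylic thiolo compound, drawn as one step. Reading from left to right, the S7-C5 bond forms and the O1-C4 bond breaks. C9-O1 rises to a double bond and S7-C9 drops to a single bond. C4-C6 rises to a double bond and C6-C5 drops to a single bond. In the calculation, these six atoms make a chair at the saddle point.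

For planning a reaction, I want to know how high this saddle point stands. Which number do I quote, and does it change with the kind of energy? For the energies here, unless something else is named, barriers are counted from the reactant at its lowest located minimum and given in electronic energy, in the gas phase, at ωB97M-V/def2-TZVP//B3LYP-D3(BJ)/def2-SVP. The bare electronic energy gives a 28.6 kcal/mol barrier above the reactant at its lowest located minimum, in electronic energy at ωB97M-V/def2-TZVP//B3LYP-D3(BJ)/def2-SVP in the gas phase.

Zero-point energy is the vibrational energy that a molecule keeps even at absolute zero. With that term included, the step stands at a 27.3 kcal/mol barrier above the reactant at its lowest located minimum, in electronic energy with zero-point energy at ωB97M-V/def2-TZVP//B3LYP-D3(BJ)/def2-SVP in the gas phase. At B3LYP-D3(BJ)/def2-SVP in the gas phase, electronic energy with zero-point energy in place of electronic energy lowers the barrier, counted from the reactant at its lowest located minimum, by 1.3 kcal/mol.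

Enthalpy is the next kind of energy, and the saddle point then comes at a 27.0 kcal/mol barrier above the reactant at its lowest located minimum, in enthalpy at ωB97M-V/def2-TZVP//B3LYP-D3(BJ)/def2-SVP in the gas phase. At B3LYP-D3(BJ)/def2-SVP in the gas phase, enthalpy in place of electronic energy lowers the barrier, counted from the reactant at its lowest located minimum, by 1.6 kcal/mol.

Free energy comes next, with the step at a 28.5 kcal/mol barrier above the reactant at its lowest located minimum, in free energy (harmonic, 1 atm) at ωB97M-V/def2-TZVP//B3LYP-D3(BJ)/def2-SVP in the gas phase. At B3LYP-D3(BJ)/def2-SVP in the gas phase, free energy (harmonic, 1 atm) in place of electronic energy moves the barrier, counted from the reactant at its lowest located minimum, by 0.1 kcal/mol: the two values count as about the same. Changing the treatment of the low modes leads to a 28.0 kcal/mol barrier above the reactant at its lowest located minimum, in free energy (low modes after Grimme, 1 atm) at ωB97M-V/def2-TZVP//B3LYP-D3(BJ)/def2-SVP in the gas phase.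

The standard state is the remaining choice. The harmonic route then comes to a 28.5 kcal/mol barrier above the reactant at its lowest located minimum, in free energy (harmonic, 1 M) at ωB97M-V/def2-TZVP//B3LYP-D3(BJ)/def2-SVP in the gas phase. The low-mode route comes to a 28.0 kcal/mol barrier above the reactant at its lowest located minimum, in free energy (low modes after Grimme, 1 M) at ωB97M-V/def2-TZVP//B3LYP-D3(BJ)/def2-SVP in the gas phase.

That leaves the question of where the step leads. The step shows a reaction energy that comes to -5.0 kcal/mol between the minima at the two ends of the path, in electronic energy at B3LYP-D3(BJ)/def2-SVP in the gas phase. It also shows a reaction energy that comes to -6.1 kcal/mol between the minima at the two ends of the path, in electronic energy at ωB97M-V/def2-TZVP//B3LYP-D3(BJ)/def2-SVP in the gas phase.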